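`C[C:4]([CH:5]=[CH2:8])=[CH2:7].CO/[CH:1]=[CH:6]/[N+](=O)[O-]`

Two bonds have to be made: C8-C1 forms and C7-C6 forms. Nothing is broken outright, as I read the drawings. I check that against the structures. The diene is `C=CC(=C)C`, with labels `C[C:4]([CH:5]=[CH2:8])=[CH2:7]`. Its partner is `CO/C=C/[N+](=O)[O-]`, with labels `CO/[CH:1]=[CH:6]/[N+](=O)[O-]`. C8 and C7 are the two methylene ends of the diene. C4 bears the methyl group. C1 bears the methoxy group, C6 the nitro group.

Now the bonds inside. C8-C5 drops to a single bond. C4-C7 drops to a single bond. C1-C6 drops to a single bond. C5-C4 rises to a double bond. That gives `CO[C@@H]1CC=C(C)C[C@H]1[N+](=O)[O-]`, a cyclohexene with the methoxy and nitro groups on neighbouring ring carbons. Good, the bookkeeping closes.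

At the saddle point the reacting atoms form a ring of six atoms, and its shape is endo. That saddle point and the minima on both sides were optimised at B3LYP-D3(BJ)/def2-SVP, in the gas phase. Every other level I look at is a single point on those geometries.

How high is the barrier? I need a convention before any energy: barriers are counted from the separated molecules; unless something else is named they are given in electronic energy, in the gas phase, at B3LYP-D3(BJ)/def2-SVP. For the climb from the two separate molecules the calculation finds a 15.4 kcal/mol barrier in electronic energy above the separated molecules at B3LYP-D3(BJ)/def2-SVP in the gas phase. On the other side of it stands a reaction energy of -43.8 kcal/mol in electronic energy between the separate, relaxed molecules of the two sides at B3LYP-D3(BJ)/def2-SVP in the gas phase.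

What do the other levels say of this same step? I take them by name, one at a time.

I begin with the level whose name stands closest to the geometry's own. Here the single points yield a 26.4 kcal/mol barrier in electronic energy above the separated molecules at B3LYP/6-31G(d)//B3LYP-D3(BJ)/def2-SVP in the gas phase. Against the geometry's own level, going from B3LYP-D3(BJ)/def2-SVP to B3LYP/6-31G(d)//B3LYP-D3(BJ)/def2-SVP, in electronic energy in the gas phase, raises the barrier, counted from the separated molecules, by 11.0 kcal/mol. For the whole step I note a reaction energy of -36.2 kcal/mol in electronic energy between the separate, relaxed molecules of the two sides at B3LYP/6-31G(d)//B3LYP-D3(BJ)/def2-SVP in the gas phase.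

Next name. The computed value is a 13.5 kcal/mol barrier in electronic energy above the separated molecules at PBE0-D3(BJ)/def2-SVP//B3LYP-D3(BJ)/def2-SVP in the gas phase. As for the shift, going from B3LYP-D3(BJ)/def2-SVP to PBE0-D3(BJ)/def2-SVP//B3LYP-D3(BJ)/def2-SVP, in electronic energy in the gas phase, lowers the barrier, counted from the separated molecules, by 1.9 kcal/mol. The step as a whole comes with a reaction energy of -53.4 kcal/mol in electronic energy between the separate, relaxed molecules of the two sides at PBE0-D3(BJ)/def2-SVP//B3LYP-D3(BJ)/def2-SVP in the gas phase.

One name remains. On these geometries I get a 19.0 kcal/mol barrier in electronic energy above the separated molecules at M06-2X/6-311+G(d,p)//B3LYP-D3(BJ)/def2-SVP in the gas phase. The step as a whole has a reaction energy of -46.5 kcal/mol in electronic energy between the separate, relaxed molecules of the two sides at M06-2X/6-311+G(d,p)//B3LYP-D3(BJ)/def2-SVP in the gas phase. And the shift: going from B3LYP-D3(BJ)/def2-SVP to M06-2X/6-311+G(d,p)//B3LYP-D3(BJ)/def2-SVP, in electronic energy in the gas phase, raises the barrier, counted from the separated molecules, by 3.6 kcal/mol.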